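How close do two carbons have to get for this radical to add to methyl acrylate? The step as drawn is `n1n[nH]nc1[CH:5]Cc1cc(Cl)c(OCc2ccc(cc2)C)c(OC)c1.O=C([CH:1]=[CH2:3])OC>>COC(=O)[CH:1][CH2:3][C@H:5](c1nn[nH]n1)Cc1cc(c(OCc2ccc(cc2)C)c(c1)Cl)OC`. As drawn, the step is an attack of a carbon radical on an alkene with an acceptor group. Reading the structures, the radical carbon of the substrate is C5. It carries one hydrogen, a methylene link to the substituted benzene ring, and a tetrazole ring. That ring has five atoms, four of them nitrogen, and one nitrogen bears a hydrogen. In the methyl acrylate, C3 is the terminal methylene carbon of the double bond, and C1 is the alkene carbon that holds the ester group. One new bond forms, C5-C3. C3-C1 drops to a single bond. In the product, C1 is the radical carbon, next to the ester group, and C5 is a stereocentre. The drawing leaves these matters open. How long is C5-C3 at the saddle? How much has C3-C1 stretched there? How high is the climb, and where does the step finish? The forming bond C5-C3 has C5-C3 at 2.22 Å at the saddle, against a C5-C3 distance of 1.55 Å at the end of the path. The alkene bond C3-C1 shows C3-C1 at 1.33 Å at the path's reactant end, then a C3-C1 distance of 1.36 Å at the saddle point and a C3-C1 distance of 1.48 Å at the end of the path. Now the energy: numbers mean gas-phase electronic energy, measured from the complex of both partners. The neural network potential OrbMol v2 produced both energies and geometries. The addition faces a 9.1 kcal/mol barrier. The step finishes with a reaction energy that comes to -18.0 kcal/mol between the two end minima. The start is one located arrangement of the partners, in one conformer, which need not be the lowest. The potential was built to copy ωB97M-V with def2-TZVPD.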